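The question is to trace the step `C[C:4](C)=[S+:6][O-:5].C[C:8]#[C:9]c1ccoc1>>C[C:4]1(C)[S:6][O:5][C:8](C)=[C:9]1c1ccoc1` along its path and to state where its transition state lies and how high its barrier stands.

Two bonds have to be made, C4-C9 and O5-C8. C4-S6 drops to a single bond. C9-C8 is triple in the alkyne and double in the ring as drawn. S6 and O5 stay joined to each other in the drawing, while the formal positive charge on S6 and the formal negative charge on O5 are both gone from the neutral product.

The structures show what each atom brings. In the sulfine `C[C:4](C)=[S+:6][O-:5]`, C4 carries two methyl groups and a double bond to S6. In the alkyne `C[C:8]#[C:9]c1ccoc1`, C8 carries a methyl group and C9 carries a furan ring. The product `C[C:8]1=[C:9](c2ccoc2)[C:4](C)(C)[S:6][O:5]1` holds a five-membered ring made of three carbons, one sulfur and one oxygen. Going round that ring from C4, the atoms run S6, O5, C8, C9 and back to C4. Both methyl groups of the sulfine remain on C4, the methyl group of the alkyne remains on C8, and the furan ring remains on C9.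

As drawn, from left to right, this step is a 1,3-dipolar cycloaddition of a sulfine (a thiocarbonyl oxide) to an alkyne.

The bond orders are of Wiberg's kind, in the IAO basis. Energies need a convention as well: what follows is electronic energy at B3LYP-D3(BJ)/def2-SVP in the gas phase wherever nothing else is named, with each barrier counted from the complex of the two partners.

The atoms to watch along the path are the pairs C4 with C9 and O5 with C8: at 25% of the stretch of the path in which the bonds change the electronic energy at B3LYP-D3(BJ)/def2-SVP in the gas phase is 22.2 kcal/mol above the complex of the two partners, with C4-C9 at 2.50 Å (bond order 0.16), O5-C8 at 2.17 Å (0.20).

Where does the transition state lie? The transition state lies at 38% of the stretch of the path in which the bonds change.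

How far have the bond changes come at that point? Judged by how far the bond changes have come at the transition state, 31% on average (under 40% early, over 60% late), the transition state is early; the per cent of the stretch says where it lies on the way, which is another measure.

How high is the climb to it? The climb comes out as a 24.3 kcal/mol barrier in electronic energy above the complex of the two partners at B3LYP-D3(BJ)/def2-SVP in the gas phase, set beside a 31.4 kcal/mol barrier in electronic energy above the complex of the two partners at ωB97M-V/def2-TZVP//B3LYP-D3(BJ)/def2-SVP in the gas phase.

The path runs in one stage.

Turn to C4-C9 and O5-C8 once more: at 75% of the stretch of the path in which the bonds change the electronic energy at B3LYP-D3(BJ)/def2-SVP in the gas phase is 3.7 kcal/mol below the complex of the two partners, with C4-C9 at 1.94 Å (bond order 0.75), O5-C8 at 1.55 Å (0.89).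

The point at 75% of that stretch is not the path's end: its energy stands 42.3 kcal/mol above the minimum at the product end of the path. The step as a whole has a reaction energy of -46.0 kcal/mol in electronic energy between the minima at the two ends of the path at B3LYP-D3(BJ)/def2-SVP in the gas phase. The def2-SVP basis is too small for the bonds of oxidised sulfur. With the geometries unchanged, a better level, ωB97M-V/def2-TZVP, gives this step a reaction energy of -39.8 kcal/mol.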